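The ring of atoms in which the bonds change is to be found in this reaction: `CC(N)[N:6]=[C:1]=O.C=[CH:3]C>>C=[C:3](C)[C:1](=O)[NH:6]C(C)N`. Sorted by what happens to the bonds, this step stands with steps that start from two molecules, from a public data set, recomputed at one level, in which likewise a carbon-carbon bond forms, a hydrogen-nitrogen bond forms, a carbon-hydrogen bond breaks and a carbon-nitrogen double bond becomes a single bond. Of a structure only the changing bonds, and which of them have an atom in common, decide on membership; 10 non-hydrogen atoms is the largest member's size. At the saddle point that ring has four atoms: C1, C3, H3 and N6. One partner is an isocyanate. Its central carbon, C1, carries a double bond to oxygen and a double bond to N6. N6 carries one substituent, a carbon that bears a methyl group, an amino group and a hydrogen. That carbon has four different groups on it, and the drawing gives no configuration. The other partner is propene. C3 is its middle carbon: it carries a methyl group, a double bond to the methylene end, and the hydrogen H3. C1-C3 forms, joining the isocyanate carbon to the middle carbon of propene. C3-H3 breaks, and N6-H3 forms with the same hydrogen. N6-C1 drops to a single bond. The product is an amide with one new carbon-carbon bond and one new nitrogen-hydrogen bond: C1 bears oxygen, N6 and C3; N6 bears the former H3 beside C1 and its substituent; C3 bears C1 where it bore H3, beside the methyl group and the methylene end. The two barriers are taken from the separated molecules; one level serves throughout, B3LYP-D3(BJ)/def2-SVP in the gas phase, for geometries and harmonic frequencies too; in this class two molecules meet at the saddle point. At absolute zero the vibrations still hold energy, the zero-point energy; its change up to the saddle point corrects the electronic barrier. A correction of -1.9 kcal/mol leads from this step's barrier of 56.1 kcal/mol in electronic energy to 54.2 kcal/mol with zero-point energy. The class is counted over 75 steps: their median correction is -1.8 kcal/mol, and four in five of them fall between -2.5 kcal/mol and -0.5 kcal/mol; the step told here lies inside that range. An estimate for a further step of the class: its electronic barrier with 1.8 kcal/mol taken off, give or take 1.3 kcal/mol; at least four counted steps in five bear that out. Tried on this step: 56.1 kcal/mol with 1.8 kcal/mol taken off comes to 54.3 kcal/mol; the calculation gives 54.2 kcal/mol: 0.1 kcal/mol off, inside the margin.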